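`C1CC1[N+:9](=[CH2:6])[O-:7].COC(OC)[C:1]#[CH:5]`

Two bonds have to be made, C6-C1 and O7-C5, and the drawing shows no bond that breaks outright: `C1CC1[N+:9](=[CH2:6])[O-:7].COC(OC)[C:1]#[CH:5]>>COC(OC)[C:1]1=[CH:5][O:7][N:9](C2CC2)[CH2:6]1`.

On the left, C6 is the methylene end of the nitrone. N9 bears the cyclopropyl ring and a formal positive charge, and O7 bears a formal negative charge. In the other molecule, C1 and C5 are joined by a triple bond; C5 bears a hydrogen, and C1 bears the carbon with two methoxy groups. So the methylene carbon joins the substituted alkyne carbon, and the oxygen joins the carbon with the hydrogen. On the right the formal charges are gone. C6-N9 drops to a single bond, and C1-C5 drops to a double bond.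

The step drawn here, read from left to right, is a 1,3-dipolar cycloaddition of a nitrone to an alkyne.

The saddle point and the minima on both sides were optimised at B3LYP-D3(BJ)/def2-SVP. At that saddle point the reacting atoms form a ring of five atoms: C1, C5, O7, N9 and C6. What remains open is how high the saddle point stands at each level, and what the reaction energy comes to.

Start with the level of the optimisation. The setting, unless another is named: electronic energy, B3LYP-D3(BJ)/def2-SVP, the gas phase, with a barrier measured from the separated molecules. For the climb to the saddle point, the calculation finds a barrier that comes to 7.6 kcal/mol above the separated molecules, in electronic energy at B3LYP-D3(BJ)/def2-SVP in the gas phase. Between the two ends of the step lies a reaction energy of -53.0 kcal/mol between the separate, relaxed molecules of the two sides, in electronic energy at B3LYP-D3(BJ)/def2-SVP in the gas phase.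

Every other level here is a single point on those geometries. What does M06-2X/6-31G(d) make of this saddle point? Computed on those geometries, the climb is a barrier that comes to 10.2 kcal/mol above the separated molecules, in electronic energy at M06-2X/6-31G(d)//B3LYP-D3(BJ)/def2-SVP in the gas phase. How large is the shift? Set against B3LYP-D3(BJ)/def2-SVP, M06-2X/6-31G(d)//B3LYP-D3(BJ)/def2-SVP raises the barrier, counted from the separated molecules, by 2.6 kcal/mol; both barriers are in electronic energy in the gas phase. For the two ends of the step, the same geometries give a reaction energy of -57.6 kcal/mol between the separate, relaxed molecules of the two sides, in electronic energy at M06-2X/6-31G(d)//B3LYP-D3(BJ)/def2-SVP in the gas phase.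

One level remains, ωB97X-D/6-311+G(d,p), with another functional and another basis set. What are its two energies? Its computed climb is a barrier that comes to 13.1 kcal/mol above the separated molecules, in electronic energy at ωB97X-D/6-311+G(d,p)//B3LYP-D3(BJ)/def2-SVP in the gas phase, and the two ends of the step are separated by a reaction energy of -52.6 kcal/mol between the separate, relaxed molecules of the two sides, in electronic energy at ωB97X-D/6-311+G(d,p)//B3LYP-D3(BJ)/def2-SVP in the gas phase. And the shift for this one? Set against B3LYP-D3(BJ)/def2-SVP, ωB97X-D/6-311+G(d,p)//B3LYP-D3(BJ)/def2-SVP raises the barrier, counted from the separated molecules, by 5.5 kcal/mol; both barriers are in electronic energy in the gas phase.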